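Two bonds have to be made and two broken in this reaction: `[H]/[N:2]=[CH:1]\C.C[NH:4][CH:9](C)[CH3:6]>>C[CH:9]=[CH2:6].C[CH:1]([NH2:2])[NH:4]C`. N4-C1 and H6-N2 form, while C6-H6 and C9-N4 break. C1-N2 drops to a single bond, and C9-C6 rises to a double bond.

Read the drawing as you would any scheme on a whiteboard. The imine `[H]/[N:2]=[CH:1]\C` carries a methyl group on C1 and a hydrogen on N2. The amine `C[NH:4][CH:9](C)[CH3:6]` has N4 bonded to a methyl group and to C9, and C9 is bonded to a second methyl group and to C6. N4 leaves C9 and ends up on C1, keeping its own hydrogen and its methyl group. H6 leaves C6 and ends up on N2. Out come `C=CC` and `CNC(C)N`.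

All of this happens in the same step, and at its saddle point the reacting atoms C9, N4, C1, N2, H6 and C6 form a ring of six atoms. That saddle point and the minima on both sides were optimised at B3LYP-D3(BJ)/def2-SVP in gas phase. Every other level here is a single point on those structures: B3LYP/def2-SVP, M06-2X/def2-TZVP and ωB97M-V/def2-TZVP. A barrier quoted in a paper is always a barrier at some level, so a reader of such a paper has plain questions to ask. How high is this barrier at each of these levels? What is the energy between the two sides of the equation? How far does each single point stand from the number at the level of the optimisation?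

Energies are given in electronic energy at B3LYP-D3(BJ)/def2-SVP in the gas phase, unless something else is named, and a barrier is counted from the separated molecules. For this step the calculation finds a barrier in electronic energy above the separated molecules at B3LYP-D3(BJ)/def2-SVP in the gas phase that comes to 46.8 kcal/mol. Next comes a barrier in electronic energy above the separated molecules at B3LYP/def2-SVP//B3LYP-D3(BJ)/def2-SVP in the gas phase that comes to 55.0 kcal/mol. The third figure is a barrier in electronic energy above the separated molecules at M06-2X/def2-TZVP//B3LYP-D3(BJ)/def2-SVP in the gas phase that comes to 49.9 kcal/mol. The fourth entry is a barrier in electronic energy above the separated molecules at ωB97M-V/def2-TZVP//B3LYP-D3(BJ)/def2-SVP in the gas phase that comes to 51.3 kcal/mol.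

Now the two sides of the equation, each taken as separate molecules. The starting entry here is a 3.8 kcal/mol reaction energy in electronic energy between the separate, relaxed molecules of the two sides at B3LYP-D3(BJ)/def2-SVP in the gas phase. Beside it stands a 3.6 kcal/mol reaction energy in electronic energy between the separate, relaxed molecules of the two sides at B3LYP/def2-SVP//B3LYP-D3(BJ)/def2-SVP in the gas phase. Then comes a 2.9 kcal/mol reaction energy in electronic energy between the separate, relaxed molecules of the two sides at M06-2X/def2-TZVP//B3LYP-D3(BJ)/def2-SVP in the gas phase. The list closes with a 3.6 kcal/mol reaction energy in electronic energy between the separate, relaxed molecules of the two sides at ωB97M-V/def2-TZVP//B3LYP-D3(BJ)/def2-SVP in the gas phase.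

Back to the barrier, and to the distance of each single point from the number of the optimisation, taken in the same order. Going from B3LYP-D3(BJ)/def2-SVP to B3LYP/def2-SVP//B3LYP-D3(BJ)/def2-SVP, in electronic energy in the gas phase, raises the barrier, counted from the separated molecules, by 8.2 kcal/mol. Then, going from B3LYP-D3(BJ)/def2-SVP to M06-2X/def2-TZVP//B3LYP-D3(BJ)/def2-SVP, in electronic energy in the gas phase, raises the barrier, counted from the separated molecules, by 3.2 kcal/mol. And finally, going from B3LYP-D3(BJ)/def2-SVP to ωB97M-V/def2-TZVP//B3LYP-D3(BJ)/def2-SVP, in electronic energy in the gas phase, raises the barrier, counted from the separated molecules, by 4.5 kcal/mol.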